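`C=C[C:8]#[N+:4][O-:7].[CH2:2]=[S:5]`

The ring in which the bonds change holds five atoms, C8, N4, O7, C2 and S5, and the reaction as drawn is `C=C[C:8]#[N+:4][O-:7].[CH2:2]=[S:5]>>C=C[C:8]1=[N:4][O:7][CH2:2][S:5]1`. One molecule is a nitrile oxide: C8 is triple-bonded to N4, N4 carries the positive charge, and O7 on N4 carries the negative charge. A vinyl group sits on C8. The other molecule is thioformaldehyde, with C2 double-bonded to S5 and two hydrogens on C2. Two bonds form: C8-S5 ties the nitrile carbon to sulfur, and O7-C2 ties the oxygen to the methylene carbon. In the same step C8-N4 drops to a double bond and S5-C2 drops to a single bond. The product holds a new five-membered ring. In it N4 and O7 carry no formal charge, and C2 is a methylene carbon between O7 and S5. For this reaction's class there is a card (the numbers of one class's reactions, counted together), made from 34 reactions that we computed ourselves; as drawn, each is a 1,3-dipolar cycloaddition of a nitrile oxide to a thiocarbonyl group; they all pair a nitrile oxide with thioformaldehyde, a thioaldehyde whose thioformyl group stands on a saturated carbon or an aromatic ring, or a thioketone; each holds 5 to 10 non-hydrogen atoms in all. A barrier counts from the separated molecules; all energies are electronic, at ωB97M-V/def2-TZVP//B3LYP-D3(BJ)/def2-SVP in the gas phase. On the card the middle eight tenths of the barriers run from 0.9 kcal/mol to 5.2 kcal/mol, around a median of 2.5 kcal/mol. With each member left out in turn, the median of the others misses its barrier by 1.2 kcal/mol on the mean and comes within two kcal/mol for 79% of them. The card's estimate for this reaction, made without it, comes to 2.6 kcal/mol. Calculated, this reaction's barrier is 1.0 kcal/mol. This barrier lies at the lower edge of the span in which eight of ten of the card's barriers lie, within 0.1 kcal/mol of that end. By 1.6 kcal/mol the estimate is too high: a miss larger than the card's mean error, 1.2 kcal/mol. At the saddle point, for C8-S5 the card's middle eight tenths run from 2.45 Å to 2.55 Å, the card's estimate is 2.49 Å, the calculated length 2.51 Å; for O7-C2 the card's middle eight tenths run from 2.28 Å to 2.46 Å, the card's estimate is 2.36 Å, the calculated length 2.27 Å.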